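Both reactions start from the same molecule, `[CH:1]#[N+:8][CH2-:7]`, in which C1 is joined to N8 and N8 to the methylene end C7. Its partner is a terminal alkyne, drawn for the methoxymethyl member in `[CH:1]#[N+:8][CH2-:7].COC[C:2]#[CH:5]>>COC[C:2]1=[CH:5][CH:1]=[N:8][CH2:7]1` and for the 2-pyridyl member in `[CH:1]#[N+:8][CH2-:7].c1ccc([C:2]#[CH:5])nc1>>c1ccc([C:2]2=[CH:5][CH:1]=[N:8][CH2:7]2)nc1`. C5 carries hydrogen in both. C2 carries the group that varies: a methoxymethyl group in one, a 2-pyridyl ring in the other. C1-C5 and C7-C2 form, and a ring closes through C2, C5, C1, N8 and C7. The varied group therefore sits on an atom that gains a bond. In the methoxymethyl group a saturated carbon stands between C2 and the ether oxygen, while the 2-pyridyl ring is bonded to C2 through the ring carbon next to its nitrogen.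

What should this swap do to the barrier? The forecaster reasoned that the reaction would depend on how well the filled orbital of the dipole mixes with the empty orbital of the alkyne. The 2-pyridyl ring was expected to conjugate with the triple bond and pull density out of it. The methoxymethyl alkyne should behave like a plain alkyl one, with its saturated carbon insulating the ether oxygen from the triple bond. The forecaster concluded that the 2-pyridyl member would have the lower barrier, and it guessed a size for the gap.

The setting, unless another is named: electronic energy, ωB97M-V/def2-TZVP//B3LYP-D3(BJ)/def2-SVP, the gas phase, with a barrier measured from the separated molecules. The blind forecast that the 2-pyridyl member would have the lower barrier holds: the barrier in electronic energy above the separated molecules at ωB97M-V/def2-TZVP//B3LYP-D3(BJ)/def2-SVP in the gas phase for the methoxymethyl member, 7.8 kcal/mol, is higher than that for the 2-pyridyl member, 6.3 kcal/mol. As for the size, the blind forecast of 3.0 kcal/mol for the gap by which the 2-pyridyl member would lie below the other, both barriers taken in electronic energy above the separated molecules at ωB97M-V/def2-TZVP//B3LYP-D3(BJ)/def2-SVP in the gas phase, came out 1.5 kcal/mol too large, which counts as a hit.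

With the 2-pyridyl ring on C2, the barrier in electronic energy above the separated molecules at ωB97M-V/def2-TZVP//B3LYP-D3(BJ)/def2-SVP in the gas phase of the 2-pyridyl member lies 1.5 kcal/mol below that of the methoxymethyl member.

How far have the new bonds come at the transition state? By bond order is meant the Wiberg bond order in the IAO basis, by charge the IAO charge, at B3LYP-D3(BJ)/def2-SVP. The varied group stands on C2. The bond to ask about is C7-C2, and then C1-C5 at the neighbouring alkyne carbon. C1-C5 and C7-C2 are about equally far along at the transition state of the methoxymethyl member. The two members are about the same in the share of its change in bond order that C1-C5 has made, the share of its change in bond order that C7-C2 has made, the charge on C1 and the charge on C2, all at the transition state. The transition state is early in both members.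

Which atoms set the members apart at that point? Two carbons remain: the methylene end C7 and the alkyne carbon C5 that bears hydrogen. The charge on C7 at the transition state of the methoxymethyl member, -0.24 e, is more negative than that at the transition state of the 2-pyridyl member, -0.21 e, and the charge on C5 at the transition state of the 2-pyridyl member, -0.20 e, is more positive than that at the transition state of the methoxymethyl member, -0.23 e.

Where does the step end? The drawn products hold a ring double bond between C2 and C5 and another between C1 and N8. The reaction energy in electronic energy between the separate, relaxed molecules of the two sides at ωB97M-V/def2-TZVP//B3LYP-D3(BJ)/def2-SVP in the gas phase for the methoxymethyl member, -96.6 kcal/mol, is higher than that for the 2-pyridyl member, -99.1 kcal/mol.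

One more pair of barriers remains to be set beside the two above. The barrier in electronic energy above the separated molecules at B3LYP-D3(BJ)/def2-SVP in the gas phase for the methoxymethyl member, 5.4 kcal/mol, is higher than that for the 2-pyridyl member, 3.2 kcal/mol.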